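The forecaster could see the drawn structures, the bonds that change, the level and the medium, and nothing of the calculation: no energy, no length, no charge. The drawing was this: `N#CC[N:7]=[N+:6]=[N-:4].COC[CH:5]=[C:2](C)C>>COC[C@@H:5]1[N:4]=[N:6][N:7](CC#N)[C:2]1(C)C`. The step drawn here, read from left to right, is a 1,3-dipolar cycloaddition of an azide to an alkene. Partner A is `N#CC[N:7]=[N+:6]=[N-:4]`, which bears N4, N6 and N7, and partner B is `COC[CH:5]=[C:2](C)C`, which bears C2 and C5.

Start with the drawing. In partner A, N7 carries the cyanomethyl chain, N6 stands in the middle and N4 is the bare end of the three-nitrogen unit. The cyano group sits one carbon away from N7 and takes no part in the bond changes. In partner B, C2 carries two methyl groups, while C5 carries a hydrogen and the methoxymethyl group. Two bonds form, N7-C2 and N4-C5, and the five-membered ring of the product holds C2, C5, N4, N6 and N7. In that ring C2-C5 drops to a single bond, and so does N7-N6.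

The forecaster reasoned that the cyano group would pull electron density out of the azide and lower its unoccupied orbital. The forecaster argued that this should suit the electron-rich alkene and ease the climb. The forecaster judged that the two methyl groups on C2 and the cyanomethyl chain on N7 would hold bond formation back at that end. The forecaster pictured a clearly uneven transition state, with N4-C5 the tighter contact and N7-C2 stretched beyond it. The forecaster assumed that a ring starting to close and an azide losing its straight shape would give the saddle point a central look overall. The forecaster guessed a figure for the barrier above the complex and one length for each forming bond.

Now the calculation, with the geometry of the saddle point ahead of any energy. The optimised structure has N7-C2 at 2.26 Å at the transition state. The forecast of 2.42 Å for N7-C2 was 0.16 Å too long. The contact at the other end of the azide comes out as N4-C5 at 2.14 Å. As to this distance, the forecast of 2.15 Å for N4-C5 was 0.01 Å too long, which counts as a hit. The finished ring has N7-C2 at 1.49 Å at the product end of the path and N4-C5 at 1.48 Å.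

How much of each change has happened at the saddle point? By bond order is meant the Wiberg bond order in the IAO basis, by charge the IAO charge, at B3LYP-D3(BJ)/def2-SVP. On that scale the saddle point has N7-C2 with a bond order of 0.25 at the transition state and N4-C5 with a bond order of 0.35. The bonds inside the two partners come in at N7-N6 with a bond order of 1.40, N6-N4 with a bond order of 2.10 and C2-C5 with a bond order of 1.50. Measured against the whole path, N7-C2 has made 27% of its change in bond order, and N4-C5 has made 36% of its change in bond order. On average the two forming bonds stand at 31% of their change in bond order. The blind forecast that the transition state would be central does not hold: the saddle point is early.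

Next comes what passes between the two partners, starting from their orbitals. The gap from the HOMO of partner B to the LUMO of partner A at B3LYP-D3(BJ)/def2-SVP, 5.0 eV, is smaller than the gap from the HOMO of partner A to the LUMO of partner B at B3LYP-D3(BJ)/def2-SVP, 8.1 eV. At the saddle point itself, partner A has taken up 0.13 e of charge at the transition state, and partner B has given up 0.13 e of charge at the transition state.

Energies come at the end. The setting, unless another is named: electronic energy, PBE0-D3(BJ)/def2-TZVP//B3LYP-D3(BJ)/def2-SVP, the gas phase, with a barrier measured from the complex of the two partners. As for its shape, the path has a single stage. Getting the two partners into their saddle-point shapes has its price. The electronic distortion energy of partner B at B3LYP-D3(BJ)/def2-SVP in the gas phase, 8.0 kcal/mol, is smaller than that of partner A, 20.8 kcal/mol. Against that cost stands an electronic interaction energy of -18.1 kcal/mol between the two distorted partners at the transition state at B3LYP-D3(BJ)/def2-SVP in the gas phase. The 20.8 kcal/mol of electronic energy to distort partner A, the 8.0 kcal/mol of electronic energy to distort partner B and the electronic interaction energy of -18.1 kcal/mol between them add up to the barrier of 10.7 kcal/mol in electronic energy above the separated molecules at B3LYP-D3(BJ)/def2-SVP in the gas phase. Beside that number stands a barrier of 17.1 kcal/mol at B3LYP-D3(BJ)/def2-SVP in the gas phase, in electronic energy, above the complex of the two partners. One caution: in a basis of this size each partner borrows the other's basis functions once the two are close, which lowers the complex and the transition state by a few kcal/mol against the separated molecules (basis-set superposition).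

Solvent models come next. Going from the gas phase to a conductor-like polarizable continuum model of acetonitrile at B3LYP-D3(BJ)/def2-SVP, in electronic energy, raises the barrier, counted from the separated molecules, by 1.6 kcal/mol. Going from the gas phase to the SMD (solvation model based on density) continuum model of toluene at B3LYP-D3(BJ)/def2-SVP, in electronic energy, moves the barrier, counted from the separated molecules, by 0.1 kcal/mol: the two values count as about the same.

The whole step, from one end of the path to the other, delivers a reaction energy of -29.8 kcal/mol at PBE0-D3(BJ)/def2-TZVP//B3LYP-D3(BJ)/def2-SVP in the gas phase, in electronic energy, between the minima at the two ends of the path. That leaves the climb from the complex, and the calculation arrives at a barrier of 18.6 kcal/mol at PBE0-D3(BJ)/def2-TZVP//B3LYP-D3(BJ)/def2-SVP in the gas phase, in electronic energy, above the complex of the two partners. The blind forecast of 22.0 kcal/mol for the barrier in electronic energy above the complex of the two partners at PBE0-D3(BJ)/def2-TZVP//B3LYP-D3(BJ)/def2-SVP in the gas phase was 3.4 kcal/mol too high.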